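How high is the barrier for `N#CC[C:4](CC#N)=[O+:3][O-:5].[OH2:9]>>N#CC[C:4](CC#N)([O:3][OH:5])[OH:9]`, and what does its transition state look like?

The forecaster pictured O9 attacking the electrophilic carbon C4 and handing H9 on to O5. Let us put that thought beside the drawing, patiently, before any number comes in. The step drawn here, read from left to right, is a gas-phase addition of the O-H bond of a single water or alcohol molecule across a carbonyl oxide. Partner A is `N#CC[C:4](CC#N)=[O+:3][O-:5]`, which bears O3, C4 and O5, and partner B is `[OH2:9]`, which bears H9 and O9.

Now read the structures. On the left, O3 carries the formal positive charge and O5 the formal negative charge. Two cyanomethyl groups stand on C4, and O3 links C4 to O5. Two bonds form, C4-O9 and O5-H9, and one breaks, O9-H9. C4-O3 drops to a single bond. On the right, C4 holds O3, O9 and two methylene carbons.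

From here the forecaster went on to the substituents. The forecaster reasoned that the cyano groups would pull electron density away from C4 through the methylene links. That pull should make C4 more electrophilic and ease the approach of O9. The forecaster judged that two substituents on C4 would make that carbon less willing to pyramidalize. The forecaster argued that the same pull would reduce the basicity of O5 and hinder the passage of the proton. The forecaster reasoned that a cyclic transfer of this kind would carry a cost of its own. On balance the forecaster judged that the barrier should fall below that of a dialkyl case and above that of the parent.

You also asked about the shape. The forecaster expected the proton to be in mid-flight but closer to its origin. The forecaster reasoned that O9-H9 would stretch less than O5-H9 would change. The forecaster concluded that the transition state would be central, with C4-O9 part made and the proton partway across.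

Now to the calculation, one item at a time. For the energies, the level is ωB97M-V/def2-TZVP//B3LYP-D3(BJ)/def2-SVP in the gas phase and the energies are given in electronic energy, unless something else is named; a barrier is counted from the complex of the two partners. The step as a whole comes with a -40.8 kcal/mol reaction energy in electronic energy between the minima at the two ends of the path at ωB97M-V/def2-TZVP//B3LYP-D3(BJ)/def2-SVP in the gas phase. For the climb, the calculation gives a barrier of 8.0 kcal/mol in electronic energy above the complex of the two partners at ωB97M-V/def2-TZVP//B3LYP-D3(BJ)/def2-SVP in the gas phase. The blind forecast of 14.0 kcal/mol for the barrier in electronic energy above the complex of the two partners at ωB97M-V/def2-TZVP//B3LYP-D3(BJ)/def2-SVP in the gas phase lies 6.0 kcal/mol over the calculated value. The path has a single stage.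

Next, the hydrogen in transit. The optimised structures have O5-H9 measuring 0.97 Å at the product end of the path and O5-H9 measuring 1.51 Å at the transition state. The forecast of 1.30 Å for O5-H9 is 0.21 Å shorter than the calculated value. For the bond that breaks, the path starts from O9-H9 measuring 0.99 Å at the reactant end of the path and reaches O9-H9 measuring 1.06 Å at the transition state. The forecast of 1.12 Å for O9-H9 is 0.06 Å longer than the calculated value and counts as a hit. The carbon-oxygen bond that forms shows C4-O9 measuring 1.39 Å at the product end of the path and C4-O9 measuring 2.01 Å at the transition state.

Lengths are one measure, and the electrons give another. Charges are IAO charges and bond orders are Wiberg bond orders in the IAO basis, at B3LYP-D3(BJ)/def2-SVP. Partner A has taken up 0.09 e of charge at the transition state, and partner B has given up 0.09 e of charge at the transition state. On the water side, the path has O9 with a charge of -0.69 e at the reactant end of the path and O9 with a charge of -0.60 e at the transition state.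

What does it cost to bring the two molecules into this shape? Reshaping partner A takes an electronic distortion energy of partner A of 20.0 kcal/mol at B3LYP-D3(BJ)/def2-SVP in the gas phase. Reshaping partner B takes an electronic distortion energy of partner B of 4.5 kcal/mol at B3LYP-D3(BJ)/def2-SVP in the gas phase. Against these costs stands an electronic interaction energy of -32.1 kcal/mol between the two distorted partners at the transition state at B3LYP-D3(BJ)/def2-SVP in the gas phase.

Last comes your question about the look of the saddle point, and bond orders speak to it. The structure carries a C4-O9 bond order of 0.33 at the transition state, an O5-H9 bond order of 0.25 and an O9-H9 bond order of 0.63. Beside them stands a C4-O3 bond order of 1.38. C4-O9 has covered 33% of the way to its product bond order. O5-H9 has covered 20% of the way to its product bond order, and O9-H9 has covered 19% of the way to its product bond order. At the transition state, O5-H9 and O9-H9 are about equally far along, and along the path O5-H9 and O9-H9 change together. On average the three forming and breaking bonds stand at 24% of their change in bond order at the transition state. As to the position of the saddle point on the path, the blind forecast that the transition state would be central does not hold: this is an early transition state.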